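`c1csc([C:7]#[N+:9][O-:5])c1.CC(C)[C:1]#[CH:3]`

The ring in which the bonds change has five atoms, C7, N9, O5, C1 and C3, and the step as drawn is `c1csc([C:7]#[N+:9][O-:5])c1.CC(C)[C:1]#[CH:3]>>CC(C)[c:1]1[o:5][n:9][c:7](-c2cccs2)[cH:3]1`. As drawn, from left to right, this step is a 1,3-dipolar cycloaddition of a nitrile oxide to an alkyne. Partner A is `[O-:5][N+:9]#[C:7]c1cccs1`, which bears O5, C7 and N9, and partner B is `[CH:3]#[C:1]C(C)C`, which bears C1 and C3. In partner A, C7 carries the sulfur ring, O5 is the end atom with a formal negative charge, and N9 between them bears a formal positive charge. In partner B, C1 and C3 share the triple bond; C3 carries a hydrogen and C1 carries the isopropyl group. Two bonds form, C7-C3 and O5-C1. In the product the five atoms make a closed ring, with the isopropyl group on C1 and the sulfur ring on C7.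

Do the two new bonds come in one stage? Which of them moves first? What do they look like at the saddle point? On the timing, along the path the bonds change in one stage. For these two bonds, along the path C7-C3 changes before O5-C1. The optimised saddle point has lengths of 2.21 Å for C7-C3 and 2.40 Å for O5-C1 at the transition state. For comparison, the ring closes with C7-C3 at 1.43 Å at the product end of the path and O5-C1 at 1.35 Å.

Bond orders are Wiberg bond orders in the IAO basis and charges are IAO charges, at B3LYP-D3(BJ)/def2-SVP. With that in hand, how far has each bond come? The saddle point has C7-C3 with a bond order of 0.26 at the transition state and O5-C1 with a bond order of 0.17. Put as progress, C7-C3 stands at 22% of its change in bond order, and O5-C1 stands at 15% of its change in bond order. The bonds already present in the partners stand at N9-O5 with a bond order of 1.42, C7-N9 with a bond order of 2.05 and C3-C1 with a bond order of 2.61. Where on the path does this place the saddle point? Here on average the two forming bonds stand at 18% of their change in bond order, and the saddle point is early.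

Which partner gives electrons? In the calculation, partner B has given up 0.03 e of charge at the transition state, and partner A has taken up 0.03 e of charge at the transition state.

Now the energies. The setting, unless another is named: free energy (harmonic, 1 M), ωB97M-V/def2-TZVP//B3LYP-D3(BJ)/def2-SVP, the gas phase, with a barrier measured from the complex of the two partners. What does it cost to bend each partner into shape? In the computed structures, the electronic distortion energy of partner A at B3LYP-D3(BJ)/def2-SVP in the gas phase, 17.5 kcal/mol, is larger than that of partner B, 5.5 kcal/mol. Contact between the two partners brings an electronic interaction energy of -13.4 kcal/mol between the two distorted partners at the transition state at B3LYP-D3(BJ)/def2-SVP in the gas phase.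

How high is the climb? The calculation gives a 21.1 kcal/mol barrier above the complex of the two partners, in free energy (harmonic, 1 M) at ωB97M-V/def2-TZVP//B3LYP-D3(BJ)/def2-SVP in the gas phase. And where does the step end? The path closes with a -73.8 kcal/mol reaction energy between the minima at the two ends of the path, in free energy (harmonic, 1 M) at ωB97M-V/def2-TZVP//B3LYP-D3(BJ)/def2-SVP in the gas phase.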